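The forecaster saw the structures, the bonds that change, the level and the medium, and it saw no number of the calculation. The step as drawn is `[C@@H](CO)(CN1C(=O)C(=O)c2cc(ccc12)F)[N:6]([C@H]1[C@@H](/C=C/c2ccccc2)N(C2CCCCC2)C1=O)CCC[CH2:7][Br:5]>>C1C[CH2:7][N+:6]([C@H](CO)CN2c3c(C(C2=O)=O)cc(F)cc3)(C1)[C@H]1[C@H](N(C1=O)C1CCCCC1)/C=C/c1ccccc1.[Br-:5]`. As drawn, the step is a cyclisation in which an amine expels bromide from its own chain. In the reactant N6 carries a four-carbon chain whose terminal carbon C7 bears Br5. N6 also bears a carbon with a hydroxymethyl group and a carbon of a four-membered lactam ring. N6-C7 forms and C7-Br5 breaks. The reactant is neutral, while the products are a cation with a five-membered ring and a bromide anion.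

The forecaster reasoned that charge separation would be the main cost of the step, since nothing would stabilise the developing charges in the gas phase. It judged the five-membered closure favourable, and it expected bromide to help as a good leaving group. The forecaster thought that the two substituted carbons on N6 would hamper its attack, and that the electron-withdrawing lactam carbonyl would reduce its nucleophilicity. The forecaster expected help from the hydroxyl hydrogen of the hydroxymethyl group, which could reach the departing bromide and stabilise it. It also thought that reaching the transition state would cost some entropy. The forecaster concluded that the barrier should stand below those of small intermolecular cases lacking such internal help. The forecaster reasoned that products so poorly stabilised in the gas phase should give a transition state resembling the ion pair. It expected a strongly stretched C7-Br5 and a fairly short N6-C7.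

The structures and energies are those of a neural network potential, OrbMol v2. The scale is gas-phase free energy (low modes after Grimme, at 298 K and 1 atm), from the minimum on the reactant side. The step faces a 30.4 kcal/mol barrier. The blind forecast of 25.0 kcal/mol for the barrier was 5.4 kcal/mol too low. The calculation also gives a reaction energy of 0.8 kcal/mol from the first minimum to the last, where the products lie together as an ion pair. The path began from one starting conformer.

The geometry comes next, one bond at a time. The Wiberg bond orders were taken from GFN2-xTB. The bond that forms is N6-C7. The product shows N6-C7 at 1.54 Å at the product end of the path. The saddle point has an N6-C7 bond order of 0.34 in the transition structure and an N6-C7 distance of 2.01 Å at the transition state. The guess of 2.05 Å for N6-C7 ended up 0.04 Å too long.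

The bond that breaks is C7-Br5. The reactant shows a C7-Br5 length of 1.95 Å at the reactant end. The saddle point has a C7-Br5 bond order of 0.53 at the saddle and a C7-Br5 distance of 2.53 Å in the transition state. The guess of 2.60 Å for C7-Br5 ended up 0.07 Å too long. The potential aims to copy ωB97M-V in def2-TZVPD. The reaction energy is uphill only because nothing solvates the ions in the gas phase: in a polar solvent such a ring closure runs downhill, to the ammonium salt.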